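Start with the bonds in `C[C:2](=[O:9])[CH2:8][CH:5]=O>>C[C:2]([O:9][CH:5]=O)=[CH2:8]`: O9-C5 has to form and C8-C5 has to break. What else changes? C2-C8 rises to a double bond and C2-O9 drops to a single bond. Read the two sides and you see C5, with its own oxygen, leave C8 and end up on O9, the oxygen that sits on C2 as a carbonyl oxygen in the reactant. C2 keeps its methyl group throughout.

What does the path have to pass through? A saddle point at which the reacting atoms C2, C8, C5 and O9 form a ring of four atoms. That saddle point and the minima on both sides of it were optimised at B3LYP-D3(BJ)/def2-SVP in the gas phase. Every other level in this case is a single point on those same geometries, and nothing is reoptimised.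

So here are your questions. How high is this saddle point at each level? How far does the number differ from one level to the next? And what energy separates the two ends of the path?

Before any number, fix the convention: energies are given in electronic energy at B3LYP-D3(BJ)/def2-SVP in the gas phase, unless something else is named, and a barrier is counted from the minimum at the reactant end of the path.

Begin with the dispersion term. What does it do to the saddle point? At B3LYP-D3(BJ)/def2-SVP, in electronic energy, the D3(BJ) dispersion term moves the barrier, counted from the minimum at the reactant end of the path, by 0.3 kcal/mol, which counts as about the same. Next comes the remaining level. What happens there? Set against B3LYP-D3(BJ)/def2-SVP, M06-2X/def2-TZVP//B3LYP-D3(BJ)/def2-SVP raises the barrier, counted from the minimum at the reactant end of the path, by 2.4 kcal/mol, both in electronic energy in the gas phase. And the barriers themselves, level by level? The barrier in electronic energy above the minimum at the reactant end of the path in the gas phase, always with the saddle point and the minima on both sides as optimised at B3LYP-D3(BJ)/def2-SVP, comes to 52.7 kcal/mol at B3LYP-D3(BJ)/def2-SVP, 53.0 kcal/mol at B3LYP/def2-SVP and 55.1 kcal/mol at M06-2X/def2-TZVP.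

That leaves the two ends of the path. For the step from `CC(=O)CC=O` to `C=C(C)OC=O`, the calculation gives a reaction energy of 2.2 kcal/mol in electronic energy between the minima at the two ends of the path at B3LYP-D3(BJ)/def2-SVP in the gas phase. Take the dispersion term away and the step comes to a reaction energy of 2.3 kcal/mol in electronic energy between the minima at the two ends of the path at B3LYP/def2-SVP//B3LYP-D3(BJ)/def2-SVP in the gas phase. Go over to the third level and you have a reaction energy of 0.9 kcal/mol in electronic energy between the minima at the two ends of the path at M06-2X/def2-TZVP//B3LYP-D3(BJ)/def2-SVP in the gas phase.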